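Let us begin with what the forecaster had in front of it: the structures, the bonds that change, the level and the medium. It saw none of the calculation's numbers. We put the reaction on the board: `CC(COC)(C)C#Cc1c(c2[c:7](cc(C(=O)N)nc2n1[C@@H]1CNCCC1)[Cl:6])Cl.c1ccc[n-:9]1>>O=C(N)c1nc2c([c:7](-[n:9]3cccc3)c1)c(Cl)c(n2[C@@H]1CNCCC1)C#CC(C)(C)COC.[Cl-:6]`. In kind, the step is an attack by an anionic nucleophile on an aromatic carbon that bears a halogen. The substrate is a fused system of a six-membered and a five-membered ring, and the six-membered ring holds a ring nitrogen and the carboxamide group. A second chlorine stands on the five-membered ring, next to the alkyne chain. The pyrrolide is a five-membered ring with the negative charge on its nitrogen. On the drawing, C7 bears Cl6, C7-N9 forms and C7-Cl6 breaks.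

Now the forecast. The forecaster reasoned that the ring nitrogen para to C7 could take up the negative charge. It thought chloride would be a good leaving group. The forecaster judged pyrrolide to be a weak nucleophile, probably mistakenly, as this anion is ordinarily a good one. It expected the two partners to be strongly bound through contacts of the anion with the amide or piperidine hydrogens, and it reasoned that giving up those contacts would raise the barrier. The forecaster inferred a figure for the barrier from that balance. At the transition state, C7-N9 should be somewhat longer than a normal single bond. The forecaster pictured C7 as substantially pyramidalised with chloride departure under way, and it expected C7-Cl6 to be clearly stretched.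

Let us turn to the calculation. A neural network potential named OrbMol v2 supplied both energies and geometries. The zero is the complex of the two partners, with gas-phase electronic energy, save where noted.

How high does the step stand? We arrive at a barrier that comes to 13.9 kcal/mol. The blind guess of 18.0 kcal/mol for the barrier came out 4.1 kcal/mol too high. For the step as a whole we write down a reaction energy of -37.6 kcal/mol from the first minimum to the last, the products staying together as one complex. One starting conformer underlies the barrier.

Now the geometry, and with it the bonding. GFN2-xTB provided the Wiberg bond orders and the charges. We take the carbon-nitrogen bond, and the product side shows C7-N9 of length 1.41 Å at the product end. The saddle point has C7-N9 measuring 2.07 Å at the transition state. The forecast of 1.90 Å for C7-N9 lay 0.17 Å too short. That same picture carries a bond order of 0.34 for C7-N9. On charge, the pyrrolide has given up charge at the transition state, and the substrate has taken up charge at the saddle point.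

The carbon-chlorine bond remains to be read. The transition state carries a bond order of 0.94 for C7-Cl6 at the saddle. The reactant side shows C7-Cl6 measuring 1.73 Å at the reactant end, and the saddle point has C7-Cl6 of length 1.75 Å in the transition state. The forecast of 2.10 Å for C7-Cl6 turned out 0.35 Å too long. The potential stands in for ωB97M-V with def2-TZVPD. A fit to DFT on related steps lowered the energy of the saddle point by three tenths of a kcal/mol.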